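The bonds to be made in `Clc1ccccc1[C:7]#[N+:5][O-:1].CO[C:2]#[CH:9]>>CO[c:2]1[c:7](-c2ccccc2Cl)[n:5][o:1][cH:9]1` are C7-C2 and O1-C9, and none is to be broken. As drawn, from left to right, this step is a 1,3-dipolar cycloaddition of a nitrile oxide to an alkyne. One reactant, `[O-:1][N+:5]#[C:7]c1ccccc1Cl`, is a nitrile oxide in which C7 is triple-bonded to N5, N5 bears a formal positive charge, and O1, single-bonded to N5, bears a formal negative charge. C7 carries a benzene ring with a chlorine atom on the carbon next to the point of attachment. The other reactant, `[CH:9]#[C:2]OC`, is an alkyne with a methoxy group on C2 and a hydrogen on C9, the terminal carbon. The new bond C7-C2 joins the carbon bearing the chlorinated ring to the carbon bearing the methoxy group, and the new bond O1-C9 joins O1 to the carbon bearing the hydrogen. C7-N5 drops to a double bond, and C2-C9 drops to a double bond. The product, `CO[c:2]1[cH:9][o:1][n:5][c:7]1-c1ccccc1Cl`, has a five-membered ring in the sequence O1, N5, C7, C2, C9, and it carries no formal charges. Nothing was optimised in a solvent model: the gas-phase geometries are kept, and the energy in such a model is computed on them as they are; barriers are told in electronic energy, at B3LYP-D3(BJ)/def2-SVP; as its zero a barrier has the separated molecules. For this step a barrier of 11.8 kcal/mol in the gas phase stands beside one of 14.2 kcal/mol in a conductor-like polarizable continuum model of acetonitrile, a shift of +2.4 kcal/mol with the change of medium. Taking the 285 counted steps of the class together, a median shift of +2.0 kcal/mol is found, and a span of +1.1 kcal/mol to +2.9 kcal/mol for eight of ten; this step belongs to those counted and lies within that span. Should a further step of the class come up, the barrier in the gas phase plus 2.0 kcal/mol serves as the estimate of the one in the conductor-like model of acetonitrile, plus or minus 0.9 kcal/mol, the span's greatest distance from the median; the margin is as wide as the shift scatters in the class and says nothing of a model's accuracy. This step's barrier by the rule is 11.8 kcal/mol plus 2.0 kcal/mol, which is 13.8 kcal/mol, beside 14.2 kcal/mol computed in the conductor-like model of acetonitrile; the gap, 0.4 kcal/mol, lies inside the margin; with nothing added the gap would be 2.4 kcal/mol.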